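Look at what sits on the reacting atoms in `[BH3-:4][NH3+:6].C[C:9](C)=[N:7]c1ccc(Br)cc1>>[BH2:4][NH2:6].C[CH:9](C)[NH:7]c1ccc(Br)cc1`.

The step drawn here, read from left to right, is a transfer of two hydrogens from an amine borane to an imine.

On the left, `[BH3-:4][NH3+:6]` is the amine borane: B4 and N6 are joined, boron carries three hydrogens and a formal negative charge, and nitrogen carries three hydrogens and a formal positive charge. The two hydrogens that change partners sit on neighbouring atoms, H6 on N6 and H4 on B4. The second molecule on the left, `C[C:9](C)=[N:7]c1ccc(Br)cc1`, is the imine. C9 carries two methyl groups and a double bond to N7, and N7 carries a benzene ring with a bromine opposite the point of attachment. In the imine, neither C9 nor N7 carries a hydrogen. On the right, `[BH2:4][NH2:6]` has two hydrogens on B4 and two on N6, and neither atom is drawn with a formal charge. The other product, `C[CH:9](C)[NH:7]c1ccc(Br)cc1`, is an amine, with C9 and N7 each carrying one hydrogen. H6 passes from N6 to N7: H6-N6 breaks and H6-N7 forms. H4 passes from B4 to C9: B4-H4 breaks and H4-C9 forms. C9-N7 drops to a single bond.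

The energies are electronic, in the gas phase; one set of geometries, optimised at B3LYP-D3(BJ)/def2-SVP, serves both levels; by reaction energy is meant the difference between the separate, relaxed molecules of the two sides. For this step the calculation gives a reaction energy of -29.9 kcal/mol at M06-2X/def2-TZVP and of -28.4 kcal/mol at ωB97M-V/def2-TZVP, a shift of +1.5 kcal/mol. Among the 127 steps counted for this class, the same change of level shifts the reaction energy by +1.2 kcal/mol in the median, by +0.8 kcal/mol to +1.6 kcal/mol in eight of ten; this step, one of those counted, lies inside that span. With a further step of this class in hand, add 1.2 kcal/mol to its reaction energy at M06-2X/def2-TZVP to estimate the one at ωB97M-V/def2-TZVP, give or take 0.4 kcal/mol (how far that span reaches from its median); the margin is on the shift between the two levels alone, not on how accurate either level is. For this step the rule yields -29.9 kcal/mol plus 1.2 kcal/mol, that is -28.7 kcal/mol; the calculation at ωB97M-V/def2-TZVP has -28.4 kcal/mol; the difference, 0.3 kcal/mol, is inside the margin.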